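The case opens at the reactant end of the path, where the drawing holds two separate molecules and the ring of the product has yet to appear: `FC(F)[C:4]#[N+:1][CH2-:3].Fc1cc(F)cc([C:5]#[N:7])c1>>Fc1cc(F)cc([C:5]2=[N:7][CH2:3][N:1]=[C:4]2C(F)F)c1`. In the molecule on the left, C4 carries the difluoromethyl group and is joined by a triple bond to N1, which bears the formal positive charge. N1 is joined in turn to C3, a methylene end with the formal negative charge. The second molecule is a benzene ring with two fluorine atoms and a cyano group, in which C5 is triple-bonded to N7. As drawn, from left to right, this step is a 1,3-dipolar cycloaddition of a nitrile ylide to a cyano group. The product as drawn holds a five-membered ring. Two new bonds close it, C4-C5 and C3-N7. In the drawn product, C3 is bonded to N1 and N7, and C5 is bonded to C4 and N7. The substituted benzene ring stays on C5 and the difluoromethyl group stays on C4. C5-N7 and N1-C4 are each drawn as a triple bond on the left and as a double bond in the ring. What the drawing leaves open is how the path runs between these two ends.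

The setting, unless another is named: electronic energy, B3LYP-D3(BJ)/def2-SVP, the gas phase, with a barrier measured from the complex of the two partners. Bond orders are Wiberg bond orders in the IAO basis. The pairs to watch are C4 with C5 and C3 with N7. In the calculation, the point at 3% of the stretch of the path in which the bonds change has an electronic energy at B3LYP-D3(BJ)/def2-SVP in the gas phase of 7.4 kcal/mol above the complex of the two partners, with 2.64 Å for C4-C5 (bond order 0.07), 2.73 Å for C3-N7 (0.05).

Where along the stretch does the transition state lie? The transition state is reached at 38% of the stretch of the path in which the bonds change. And what does the climb to it cost? The computed climb comes out as an 11.6 kcal/mol barrier above the complex of the two partners, in electronic energy at B3LYP-D3(BJ)/def2-SVP in the gas phase. Beside it stands a 12.5 kcal/mol barrier above the complex of the two partners, in electronic energy at ωB97M-V/def2-TZVP//B3LYP-D3(BJ)/def2-SVP in the gas phase.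

Which of C4-C5 and C3-N7 has come further at that saddle point? At the transition state, C4-C5 and C3-N7 are about equally far along. How far have the two forming bonds come there, judged by their bond orders? The two forming bonds have made 22% of their change in bond order at the transition state, on average: by that measure (under 40% early, over 60% late) it is early; where it lies on the way, in per cent of the stretch, is another measure.

The path runs in one stage. Do C4-C5 and C3-N7 change together or one after the other? Along the path C3-N7 and C4-C5 change together. Bond by bond, C4-C5 has made half of its change by 59% of the stretch of the path in which the bonds change, and C3-N7 has made half of its change by 58% of that stretch.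

The pairs to read once more are C4 with C5 and C3 with N7. Beyond the saddle point, the point at 97% of the stretch of the path in which the bonds change has an electronic energy at B3LYP-D3(BJ)/def2-SVP in the gas phase of 40.0 kcal/mol below the complex of the two partners, with 1.67 Å for C4-C5 (bond order 0.93), 1.48 Å for C3-N7 (1.00).

The point at 97% of that stretch is not the path's end: its energy stands 17.5 kcal/mol above the minimum at the product end of the path. The step comes out with a reaction energy that comes to -57.5 kcal/mol between the minima at the two ends of the path, in electronic energy at B3LYP-D3(BJ)/def2-SVP in the gas phase.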